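`CC(C)(C)C=[C:6]=[O:5].O=[C:4]=[CH:1]Br`

A tert-butyl group sits on the carbon next to C6 in `CC(C)(C)C=[C:6]=[O:5]`, and a bromine atom and a hydrogen sit on C1 in `O=[C:4]=[CH:1]Br`. The reaction as drawn is `CC(C)(C)C=[C:6]=[O:5].O=[C:4]=[CH:1]Br>>CC(C)(C)/C=[C:6]1\[O:5][C:4](=O)[C@@H:1]1Br`. The step drawn here, read from left to right, is a [2+2] cycloaddition of two ketenes to a 4-alkylidene beta-lactone (the diketene type). Each molecule is a ketene, with two cumulated double bonds running carbon to carbon to oxygen. In the tert-butyl ketene the chain runs from the carbon bearing the tert-butyl group and one hydrogen, through C6, to O5. C6 is the middle carbon of that chain and carries no hydrogen. In the bromo ketene the chain runs from C1, through C4, to an unlabelled oxygen. C4 is the middle carbon there and carries nothing beyond its two double bonds. Two bonds form. C1-C6 joins the bromine-bearing carbon of one ketene to the middle carbon of the other, and C4-O5 joins the middle carbon of the bromo ketene to the oxygen of the tert-butyl ketene. C1-C4 drops to a single bond, and C6-O5 drops to a single bond. The double bond between C6 and its tert-butyl-bearing neighbour stays as drawn, and so does the double bond between C4 and its unlabelled oxygen. The product `CC(C)(C)/C=[C:6]1\[O:5][C:4](=O)[C@@H:1]1Br` holds a new four-membered ring of C1, C4, O5 and C6. In that ring C1 bears bromine and hydrogen and is drawn with one defined configuration, C4 bears the carbonyl oxygen, and C6 bears the exocyclic double bond, drawn with one defined geometry. Counted from the separated molecules; in this class two molecules meet at the saddle point; all at B3LYP-D3(BJ)/def2-SVP in the gas phase, the geometries and harmonic frequencies too. Added here is the change in zero-point energy, the energy that a molecule's vibrations keep even at absolute zero. The barrier goes from 17.1 kcal/mol in electronic energy to 18.1 kcal/mol with zero-point energy: by +1.0 kcal/mol. 272 reactions of the class are counted: their median correction is +1.3 kcal/mol, and four of five run from +0.8 kcal/mol to +1.9 kcal/mol. What to try on a further reaction of the class: add 1.3 kcal/mol, allow a margin of 0.6 kcal/mol; at least four cases in five stayed inside that. For this reaction the sum is 18.4 kcal/mol, the computed barrier 18.1 kcal/mol: a gap of 0.3 kcal/mol, inside the margin.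

How often such an estimate holds was counted on some computed cases of the class; for further cases it may hold less often.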